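What is the barrier of this step, and what does that number stand for?

Start with the reaction as drawn: `[cH:1]1[cH:2][n:6][n:4][cH:9][n:8]1.CC(C)/[CH:3]=[CH:11]/C>>CC(C)[C@@H:3]1[C@@H:2]2[CH:1]=[N:8][C@@H:9]([N:4]=[N:6]2)[C@H:11]1C`. In the six-membered ring, C2 sits between C1 and N6, and C9 sits between N4 and N8; each of these two carbons carries a hydrogen. On the alkene, C3 carries the isopropyl group and C11 the methyl group. Two bonds form, C2-C3 and C9-C11. C3-C11 drops to a single bond, while N6-N4 and C1-N8 are drawn as double bonds in the product.

As drawn, from left to right, this step is a Diels-Alder reaction of an azine with an alkene.

From these structures the forecaster reasoned that the ring wanted an electron-rich partner and that the alkene offered only weak alkyl donation. It reasoned that the isopropyl group would get in the way at C3. The forecaster thought that losing the ring's delocalisation would add to the cost. For the reaction energy, the forecaster argued that two new sigma bonds should outweigh the lost alkene pi bond and that delocalisation. It expected a downhill step, tempered by the two alkene substituents beside the new bonds.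

Now for the climb itself. Unless the sentence names something else, read every energy as electronic energy at ωB97M-V/def2-TZVP on geometries from B3LYP-D3(BJ)/def2-SVP in the gas phase and every barrier as measured from the separated molecules. The calculation finds a barrier of 20.8 kcal/mol in electronic energy above the separated molecules at ωB97M-V/def2-TZVP//B3LYP-D3(BJ)/def2-SVP in the gas phase. The blind forecast of 29.0 kcal/mol for the barrier in electronic energy above the separated molecules at ωB97M-V/def2-TZVP//B3LYP-D3(BJ)/def2-SVP in the gas phase proved 8.2 kcal/mol too high.

That is one kind of energy among several. Zero-point energy is the vibrational energy that a molecule retains even at absolute zero. With it, the saddle point stands at a barrier of 22.7 kcal/mol in electronic energy with zero-point energy above the separated molecules at ωB97M-V/def2-TZVP//B3LYP-D3(BJ)/def2-SVP in the gas phase. Enthalpy comes next, with a barrier of 21.7 kcal/mol in enthalpy above the separated molecules at ωB97M-V/def2-TZVP//B3LYP-D3(BJ)/def2-SVP in the gas phase. Free energy follows, with a barrier of 36.7 kcal/mol in free energy (harmonic, 1 atm) above the separated molecules at ωB97M-V/def2-TZVP//B3LYP-D3(BJ)/def2-SVP in the gas phase. Another treatment of the low modes yields a barrier of 36.9 kcal/mol in free energy (low modes after Grimme, 1 atm) above the separated molecules at ωB97M-V/def2-TZVP//B3LYP-D3(BJ)/def2-SVP in the gas phase. A change of standard state leaves us with a barrier of 34.8 kcal/mol in free energy (harmonic, 1 M) above the separated molecules at ωB97M-V/def2-TZVP//B3LYP-D3(BJ)/def2-SVP in the gas phase. Both changes at once yield a barrier of 35.0 kcal/mol in free energy (low modes after Grimme, 1 M) above the separated molecules at ωB97M-V/def2-TZVP//B3LYP-D3(BJ)/def2-SVP in the gas phase.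

Now keep the geometries and change the method. With the saddle point and the minima on both sides kept as optimised at B3LYP-D3(BJ)/def2-SVP, the barrier in electronic energy above the separated molecules in the gas phase comes to 17.1 kcal/mol at B3LYP-D3(BJ)/def2-SVP, 13.8 kcal/mol at PBE0-D3(BJ)/def2-SVP, 16.8 kcal/mol at PBE0-D3(BJ)/def2-TZVP and 20.8 kcal/mol at ωB97M-V/def2-TZVP. Two comparisons with the method of the geometries belong here. Set against B3LYP-D3(BJ)/def2-SVP, PBE0-D3(BJ)/def2-SVP//B3LYP-D3(BJ)/def2-SVP lowers the barrier, counted from the separated molecules, by 3.3 kcal/mol; both barriers are in electronic energy in the gas phase. Set against B3LYP-D3(BJ)/def2-SVP, PBE0-D3(BJ)/def2-TZVP//B3LYP-D3(BJ)/def2-SVP moves the barrier, counted from the separated molecules, by 0.3 kcal/mol: the two values count as about the same; both barriers are in electronic energy in the gas phase.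

Solvent comes last, with two models for each of two solvents. The barrier, counted from the separated molecules, moves by 0.4 kcal/mol on the way from the gas phase into a conductor-like polarizable continuum model of acetonitrile, at B3LYP-D3(BJ)/def2-SVP, in electronic energy: the two values count as about the same. The barrier, counted from the separated molecules, rises by 1.2 kcal/mol on the way from the gas phase into the SMD (solvation model based on density) continuum model of acetonitrile, at B3LYP-D3(BJ)/def2-SVP, in electronic energy. The barrier, counted from the separated molecules, moves by 0.2 kcal/mol on the way from the gas phase into a conductor-like polarizable continuum model of toluene, at B3LYP-D3(BJ)/def2-SVP, in electronic energy: the two values count as about the same. The barrier, counted from the separated molecules, rises by 2.4 kcal/mol on the way from the gas phase into the SMD (solvation model based on density) continuum model of toluene, at B3LYP-D3(BJ)/def2-SVP, in electronic energy.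

Where does the step lead? The path ends with a -15.3 kcal/mol reaction energy in electronic energy between the minima at the two ends of the path at ωB97M-V/def2-TZVP//B3LYP-D3(BJ)/def2-SVP in the gas phase. The method of the geometries has a -9.3 kcal/mol reaction energy in electronic energy between the minima at the two ends of the path at B3LYP-D3(BJ)/def2-SVP in the gas phase. The free molecules show a -19.1 kcal/mol reaction energy in electronic energy between the separate, relaxed molecules of the two sides at ωB97M-V/def2-TZVP//B3LYP-D3(BJ)/def2-SVP in the gas phase. The blind forecast of -14.0 kcal/mol for the reaction energy in electronic energy between the separate, relaxed molecules of the two sides at ωB97M-V/def2-TZVP//B3LYP-D3(BJ)/def2-SVP in the gas phase proved 5.1 kcal/mol too high.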